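Notes to self, for rereading later. Start at the reactant end of the path, with every bond still as drawn on the left: `CC(C)(C)[C:9](=[O:7])[N-:5][N+:8]#[C:2]c1ccccc1>>CC(C)(C)[c:9]1[o:7][c:2](-c2ccccc2)[n:8][n:5]1`. The step drawn here, read from left to right, is a ring closure of an N-acyl nitrile imine to a 1,3,4-oxadiazole.

Left side, atom by atom. The chain begins at a tert-butyl group bonded to C9, then runs on through N5 and N8 to C2, and C2 carries a phenyl group. C9 is a carbonyl carbon: it is double-bonded to O7, and its other two neighbours are the tert-butyl carbon and N5. N5 bears the formal negative charge and has two neighbours, C9 and N8. N8 bears the formal positive charge and is triple-bonded to C2. The two charges sit on neighbouring atoms and cancel, so the molecule is neutral as drawn. The ends of the reacting chain are O7 and C2, and those are the two atoms that have to meet.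

Right side. The product is a five-membered ring of two carbons, two nitrogens and one oxygen, and it is drawn with no formal charges. O7 now links C9 and C2, while N5 and N8 stay bonded to each other and complete the loop. The tert-butyl group stays on C9 and the phenyl group stays on C2, so each reacting carbon keeps the substituent it started with. Neither group has a bond that changes.

Now bond by bond, reading across the arrow. C2-O7 forms, and it is the one new bond in the drawing. C9-O7 drops to a single bond. N5-C9 rises to a double bond. C2-N8 goes from the triple bond on the left to a double bond in the ring. No bond breaks outright, and no atom enters or leaves, so reactant and product are isomers. At the reacting atoms, then, the phenyl group is bonded directly to C2, the carbon that takes up O7, and the tert-butyl group directly to C9, the carbon that trades its double bond to O7 for one to N5. All four bond changes lie within the chain from O7 to C2.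

Energies are electronic, at B3LYP-D3(BJ)/def2-SVP in the gas phase, counted from the minimum at the reactant end of the path; how far a bond has come means the share made of its change in Wiberg bond order between the path's two ends. 6.4 kcal/mol up to the saddle point, -32.6 kcal/mol from end to end of the path. At the saddle point C2-O7 measures 2.31 Å (bond order 0.21). 16%: so far the forming bond has come at the saddle point; over 44 steps of the class, computed alike, the median is 16%, and the middle eight tenths run from 16% to 17%: this step lies at the lower edge of that span, within a point of its end. These steps split at their median reaction energy, -31.9 kcal/mol: the more downhill half has its saddle points at a median of 16%, the other half at 17%: within a point of each other: in this class the two halves do not part; this step is of the more downhill half. From class to class: of the 116 classes computed alike, the third whose median reaction energies are the most downhill (-107.7 kcal/mol to -31.9 kcal/mol) has its classes' saddle points at a median of 27%, the middle third 40%, the third at the uphill end (-6.0 kcal/mol to +37.8 kcal/mol) 51%; this step's class, at -31.9 kcal/mol, is of the first third; for related steps textbooks know this direction, the more downhill the earlier the saddle point, as the Hammond postulate. Eight of ten or more of the steps of this step's class keep within one point of its median; allow for as much on a next step of the class. On the same geometries the more reliable ωB97M-V/def2-TZVP gives this step a reaction energy of -42.2 kcal/mol. At ωB97M-V/def2-TZVP the median reaction energy for this step's class would be about -41 kcal/mol in place of -31.9 kcal/mol.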